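The reactant `C([CH:3]=[O:6])[NH:4][NH2:5]` carries an aldehyde group and a hydrazine unit, joined through one methylene carbon. C3 is the carbonyl carbon and bears one hydrogen of its own; O6 is the carbonyl oxygen. N4 is the nitrogen bonded to the methylene carbon, and it holds H4. N5 is the terminal nitrogen, and H5 is one of its two hydrogens. The product `[H]/[N:5]=[N:4]/C[CH2:3][OH:6]` is an alcohol with a nitrogen-nitrogen double bond at the other end of the chain. Reading the two structures side by side gives the list of changes. C3-H4 forms and O6-H5 forms. N4-H4 breaks and N5-H5 breaks. N4-N5 rises to a double bond, and C3-O6 drops to a single bond. Both hydrogens thus leave the hydrazine unit and end on the carbonyl group, one on carbon and one on oxygen. At the transition state the reacting atoms form a ring of six atoms: C3, O6, H5, N5, N4 and H4.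

Several things are left open by the drawing. Do the two hydrogens travel at once, or one after the other? Where on the path does the transition state lie? How high is the barrier?

Two conventions are needed to follow the path: the bond orders are of Wiberg's kind, in the IAO basis, and energies are given in electronic energy at B3LYP-D3(BJ)/def2-SVP in the gas phase, unless something else is named, and a barrier is counted from the minimum at the reactant end of the path.

The place to start is the reactant end, where the thing to look at is the distance of each hydrogen from the atom that will receive it. In the calculation, at 3% of the stretch of the path in which the bonds change the electronic energy at B3LYP-D3(BJ)/def2-SVP in the gas phase is 14.8 kcal/mol above the minimum at the reactant end of the path, with C3-H4 at 2.11 Å (bond order 0.02), O6-H5 at 1.75 Å (0.08), N4-H4 at 1.03 Å (0.89), N5-H5 at 1.03 Å (0.84).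

The next thing to look at is the pair of bonds to H4, which links N4 with C3, set against the pair of bonds to H5, which links N5 with O6. A point in the middle of the stretch shows all four side by side: at 50% of that stretch the energy is 54.7 kcal/mol, with C3-H4 at 1.25 Å (bond order 0.66), O6-H5 at 1.58 Å (0.20), N4-H4 at 1.69 Å (0.20), N5-H5 at 1.10 Å (0.70).

How do the two bonds to H4 relate to each other? The computed path shows that along the path N4-H4 and C3-H4 change together. How does the transfer to carbon stand relative to the transfer to oxygen? As for that sequence, along the path C3-H4 changes before O6-H5. The same question can be put for the two bonds from nitrogen to hydrogen, and here along the path N4-H4 changes before N5-H5. Does this sequence divide the path into separate parts? According to the computed energy profile, the path has a single stage.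

Where does the top of the profile stand? On this scale, the transition state lies at 44% of the stretch of the path in which the bonds change. Which bonds have changed at that place? By the bond orders there, at the transition state, C3-H4 is further along than O6-H5.

There remains the height of the climb. The path's own profile has a 55.9 kcal/mol barrier in electronic energy above the minimum at the reactant end of the path at B3LYP-D3(BJ)/def2-SVP in the gas phase. A single-point energy on the same geometries yields a 62.7 kcal/mol barrier in electronic energy above the minimum at the reactant end of the path at ωB97M-V/def2-TZVP//B3LYP-D3(BJ)/def2-SVP in the gas phase.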